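The reactant `C/[C:8](N)=[C:6](/O)[CH2:4][CH:5]=O` carries four groups around one double bond. C8 bears a methyl group and an amino group. C6 bears a hydroxyl group and the methylene carbon C4. C4 is joined in turn to C5, the carbon of a formyl group. In the product `[CH2:4]=[C:6](O)[C:8](C)(N)[CH:5]=O` that formyl group stands on C8, which now has four substituents, and C4 is a terminal methylene carbon. Written with labels, the step is `C/[C:8](N)=[C:6](/O)[CH2:4][CH:5]=O>>C[C:8](N)([CH:5]=O)[C:6](O)=[CH2:4]`. Reading the two drawings side by side, C8-C5 forms and C4-C5 breaks. C6-C8 drops to a single bond, and C4-C6 rises to a double bond. The reacting atoms C4, C5, C8 and C6 make up a ring of four atoms at the transition state.

What would one expect from these drawings alone? The forecaster reasoned that the hydroxyl and amino groups should make C8 nucleophilic, though it was mistaken about the amino group, which pushes electron density towards C6 and so opposes the hydroxyl group. It reasoned that the formyl carbon should be the electrophilic partner, so that the motion would open with an attack of C8 on C5. The forecaster thought that the saturated bond from C4 to C5 would be reluctant to stretch until the new bond had begun. It therefore expected one bond change to come ahead of the other, and it expected a profile in two stages through a single transition state. The forecaster judged that the reactant alkene should be the better substituted of the two, so that the step would run uphill and the transition state would lie late. The forecaster argued that a four-centre migration should be costly, but that push-pull stabilisation would reduce the cost.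

Two conventions come ahead of the numbers. For the energies, the level is B3LYP-D3(BJ)/def2-SVP in the gas phase and the energies are given in electronic energy, unless something else is named; a barrier is counted from the minimum at the reactant end of the path. For the bonds, by bond order is meant the Wiberg bond order in the IAO basis, by charge the IAO charge.

The path is followed here from the reactant end, with attention on the two bonds that C5 makes, one to C4 and one to C8. On the way up, 26% into the stretch of the path in which the bonds change, the electronic energy at B3LYP-D3(BJ)/def2-SVP in the gas phase stands at 38.6 kcal/mol above the minimum at the reactant end of the path; C8-C5 is 2.18 Å long (bond order 0.20), C4-C5 is 1.79 Å long (0.78). The next matter is the place of the summit in that stretch: the transition state comes at 47% of the stretch of the path in which the bonds change. Regarding that location, the blind forecast that the transition state would be late does not hold: judged by how far the bond changes have come, the transition state is central. The height of the summit comes out as a barrier of 53.5 kcal/mol in electronic energy above the minimum at the reactant end of the path at B3LYP-D3(BJ)/def2-SVP in the gas phase. A single-point energy on the same geometry yields a barrier of 55.5 kcal/mol in electronic energy above the minimum at the reactant end of the path at ωB97M-V/def2-TZVP//B3LYP-D3(BJ)/def2-SVP in the gas phase. The blind forecast of 32.0 kcal/mol for the barrier in electronic energy above the minimum at the reactant end of the path at B3LYP-D3(BJ)/def2-SVP in the gas phase came out 21.5 kcal/mol too low.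

How do the two bonds at C5 stand relative to one another? In the computed bond orders, C8-C5 is half changed at 49% of the stretch of the path in which the bonds change, and C4-C5 is half changed at 46% of that stretch. Turning to the sequence: the blind forecast that C8-C5 would change before C4-C5 along the path stays open: the calculation does not settle it. As for the form of the profile, the forecast that the path would run in two stages does not hold: the path has a single stage.

What remains is the product end of the stretch, where the formyl carbon is to be looked for at C8 and the methylene carbon C4 stands apart from it. There, 98% into the stretch of the path in which the bonds change, the electronic energy at B3LYP-D3(BJ)/def2-SVP in the gas phase stands at 19.3 kcal/mol above the minimum at the reactant end of the path; C8-C5 is 1.59 Å long (bond order 0.87), C4-C5 is 2.54 Å long (0.08).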